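How high is the barrier of this step, and what does that number mean once the kind of energy and the level are named? In the left-hand structures of `[CH3:6][OH:9].CC(C)(c1ccccn1)[CH:5]=[O:8]>>[CH2:6]=[O:9].CC(C)(c1ccccn1)[CH2:5][OH:8]`, C6 carries the hydroxyl group O9-H9 and the hydrogen H6, while C5 is an aldehyde carbon double-bonded to O8 and joined to a carbon bearing two methyl groups and a pyridine ring. Reading across the arrow, H6-C6 and O9-H9 break, H6-C5 and H9-O8 form, C6-O9 rises to a double bond and C5-O8 drops to a single bond.

The step drawn here, read from left to right, is an uncatalysed transfer of two hydrogens from an alcohol to a carbonyl group.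

The forecaster reasoned that a transfer with no metal or acid to polarise the carbonyl would have to pay for stretching a carbon-hydrogen bond and an oxygen-hydrogen bond at once. The forecaster assumed that the groups beside C5 would leave the electronic demand almost unchanged. It reasoned that the pyridine nitrogen would help only a little. For the overall energy, the forecaster reasoned that formaldehyde would be the least stabilised carbonyl, so that making it from the substituted aldehyde should cost energy. The forecaster judged that a contact between the product's hydroxyl and the pyridine nitrogen would win back part of that. On balance it expected the step to be uphill.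

Unless something else is named, an energy here is an electronic energy at ωB97M-V/def2-TZVP on geometries from B3LYP-D3(BJ)/def2-SVP in the gas phase, and a barrier is counted from the separated molecules. The calculation gives this step a 28.7 kcal/mol barrier in electronic energy above the separated molecules at ωB97M-V/def2-TZVP//B3LYP-D3(BJ)/def2-SVP in the gas phase. The blind forecast of 41.0 kcal/mol for the barrier in electronic energy above the separated molecules at ωB97M-V/def2-TZVP//B3LYP-D3(BJ)/def2-SVP in the gas phase came out 12.3 kcal/mol too high.

The first move away from that bare number is a 26.6 kcal/mol barrier in electronic energy with zero-point energy above the separated molecules at ωB97M-V/def2-TZVP//B3LYP-D3(BJ)/def2-SVP in the gas phase. Next comes a 25.4 kcal/mol barrier in enthalpy above the separated molecules at ωB97M-V/def2-TZVP//B3LYP-D3(BJ)/def2-SVP in the gas phase. The series continues with a 38.8 kcal/mol barrier in free energy (harmonic, 1 atm) above the separated molecules at ωB97M-V/def2-TZVP//B3LYP-D3(BJ)/def2-SVP in the gas phase. Treating the low modes differently yields a 39.1 kcal/mol barrier in free energy (low modes after Grimme, 1 atm) above the separated molecules at ωB97M-V/def2-TZVP//B3LYP-D3(BJ)/def2-SVP in the gas phase. A standard state fixes the concentration of each dissolved species to which a free energy refers. Switching the reference yields a 36.9 kcal/mol barrier in free energy (harmonic, 1 M) above the separated molecules at ωB97M-V/def2-TZVP//B3LYP-D3(BJ)/def2-SVP in the gas phase. The low-mode treatment on that same reference brings a 37.2 kcal/mol barrier in free energy (low modes after Grimme, 1 M) above the separated molecules at ωB97M-V/def2-TZVP//B3LYP-D3(BJ)/def2-SVP in the gas phase.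

Turning to the method, on the geometries optimised at B3LYP-D3(BJ)/def2-SVP, the saddle point's and those of the minima on both sides, the barrier in electronic energy above the separated molecules in the gas phase comes to 19.7 kcal/mol at B3LYP-D3(BJ)/def2-SVP, 28.9 kcal/mol at B3LYP/6-31G(d), 27.9 kcal/mol at ωB97X-D/def2-TZVP and 28.7 kcal/mol at ωB97M-V/def2-TZVP. As a shift, in electronic energy in the gas phase, the change from B3LYP-D3(BJ)/def2-SVP to B3LYP/6-31G(d)//B3LYP-D3(BJ)/def2-SVP raises the barrier, counted from the separated molecules, by 9.2 kcal/mol. Likewise, in electronic energy in the gas phase, the change from B3LYP-D3(BJ)/def2-SVP to ωB97X-D/def2-TZVP//B3LYP-D3(BJ)/def2-SVP raises the barrier, counted from the separated molecules, by 8.2 kcal/mol.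

The step ends with a 5.0 kcal/mol reaction energy in electronic energy between the minima at the two ends of the path at ωB97M-V/def2-TZVP//B3LYP-D3(BJ)/def2-SVP in the gas phase. The geometry's own method gives a 6.0 kcal/mol reaction energy in electronic energy between the minima at the two ends of the path at B3LYP-D3(BJ)/def2-SVP in the gas phase. The step also shows a 2.4 kcal/mol reaction energy in electronic energy between the separate, relaxed molecules of the two sides at ωB97M-V/def2-TZVP//B3LYP-D3(BJ)/def2-SVP in the gas phase. The blind forecast of 4.0 kcal/mol for the reaction energy in electronic energy between the separate, relaxed molecules of the two sides at ωB97M-V/def2-TZVP//B3LYP-D3(BJ)/def2-SVP in the gas phase came out 1.6 kcal/mol too high, which counts as a hit.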